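`COC(=O)[C:3](C#N)=[N+:5]=[N-:7].COC[N:9]=[CH2:1]`

Start from the ring: the reacting atoms form a ring of five atoms, running C3, N5, N7, N9, C1 and back to C3. The methoxymethyl case as drawn is `COC(=O)[C:3](C#N)=[N+:5]=[N-:7].COC[N:9]=[CH2:1]>>COC[N:9]1[N:7]=[N:5][C@@:3](C#N)(C(=O)OC)[CH2:1]1`. Reading the partners one at a time: in `COC(=O)[C:3](C#N)=[N+:5]=[N-:7]` C3 carries the ester group and the cyano group and is doubly bonded to N5, and N7 is the end atom of that chain. In `[CH2:1]=[N:9]COC` C1 is a methylene end, doubly bonded to N9. Two bonds form, C3-C1 and N7-N9, and the ring closes, giving `COC[N:9]1[CH2:1][C@:3](C#N)(C(=O)OC)[N:5]=[N:7]1`. C3-N5 drops to a single bond, and C1-N9 drops to a single bond.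

The two reactions differ in one group, the one on N9. Here it is methoxymethyl; the other partner, `[CH2:1]=[N:9]C(F)(F)F`, has trifluoromethyl in that place. N9 is one end of the new bond N7-N9. The varied group therefore stands directly on a reacting atom, an atom that takes on a new bond in this step. What does that group do to the barrier? And what does it do to each of the new bonds at the transition state, taken one at a time?

Energies now. What follows is electronic energy at ωB97M-V/def2-TZVP on geometries from B3LYP-D3(BJ)/def2-SVP in the gas phase, with each barrier counted from the separated molecules, wherever nothing else is named. In the calculation, going from the trifluoromethyl member to the methoxymethyl member raises the barrier in electronic energy above the separated molecules at ωB97M-V/def2-TZVP//B3LYP-D3(BJ)/def2-SVP in the gas phase by 3.2 kcal/mol, from 20.1 kcal/mol to 23.3 kcal/mol. Computed alongside it, the barrier in electronic energy above the separated molecules at B3LYP-D3(BJ)/def2-SVP in the gas phase for the trifluoromethyl member, 16.7 kcal/mol, is lower than that for the methoxymethyl member, 18.3 kcal/mol.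

On to the two transition states. Bond orders are Wiberg bond orders in the IAO basis, at B3LYP-D3(BJ)/def2-SVP. Note to self: look at the bond on the substituted atom before the other one. How long is N7-N9 in each member? N7-N9 at the transition state of the trifluoromethyl member, 2.17 Å, is longer than that bond at the transition state of the methoxymethyl member, 2.05 Å. Then the other new bond, C3-C1, whose atoms carry none of the varied group. C3-C1 at the transition state of the trifluoromethyl member, 1.98 Å, is shorter than that bond at the transition state of the methoxymethyl member, 2.03 Å. Which of the two bonds has come further in the trifluoromethyl case? C3-C1 is further along than N7-N9 at the transition state of the trifluoromethyl member. How evenly do the two bonds change in each member? The synchronicity at the transition state of the methoxymethyl member, 0.84, is larger than that at the transition state of the trifluoromethyl member, 0.71. And how far have they come on average? The mean share of their change in bond order that the two forming bonds have made at the transition state of the trifluoromethyl member, 40%, and that at the transition state of the methoxymethyl member, 41%, are about the same. Where on the path does the saddle point stand? The transition state is central in both members.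

Now the far end of the step, the ring as drawn in each product. The reaction energy in electronic energy between the separate, relaxed molecules of the two sides at ωB97M-V/def2-TZVP//B3LYP-D3(BJ)/def2-SVP in the gas phase for the trifluoromethyl member, -16.1 kcal/mol, is higher than that for the methoxymethyl member, -24.1 kcal/mol.

Back to the new bond on the substituted atom. Does the N7-N9 distance go along with the barrier in this pair?

In this pair the lower barrier in electronic energy above the separated molecules at ωB97M-V/def2-TZVP//B3LYP-D3(BJ)/def2-SVP in the gas phase goes with the longer N7-N9 distance at the transition state.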